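I take the drawing and nothing else: `FC(F)(F)c1cccc([C@@H:8]([CH:4]=[CH2:1])[O:5][C:2](C(Cl)(Cl)Cl)=[NH:6])c1>>FC(F)(F)c1cccc(/[CH:8]=[CH:4]\[CH2:1][NH:6][C:2](C(Cl)(Cl)Cl)=[O:5])c1`.

The forecaster reasoned that the driving force should be strong. It reasoned that a weak imidate carbon-nitrogen double bond would be traded for a much more stable amide carbonyl. It also reasoned that the new alkene between C4 and C8 would be conjugated with the aromatic ring.

Now I read the structures myself. C8 carries the aromatic ring, O5 and a vinyl group made of C4 and C1. O5 links C8 to C2. C2 carries the trichloromethyl group and N6. The trifluoromethyl group stands meta on the ring. N6-C1 forms. O5-C8 breaks. C2-O5 rises to a double bond. C8-C4 rises to a double bond. N6-C2 drops to a single bond. C4-C1 drops to a single bond. That is the whole drawing, and I can name the step.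

As drawn, from left to right, this step is a [3,3]-sigmatropic rearrangement of an allylic imidate to an amide (the Overman type).

Back to the forecaster and the height of the barrier. The forecaster reasoned that benzylic character at C8 would lower the cost of stretching the carbon-oxygen bond. It argued that partial positive character at C8 would spread into the ring. The forecaster expected the meta trifluoromethyl group to work against this a little. It reasoned that the trichloromethyl group would pull density from O5 and make the carbon-oxygen bond easier to break. The forecaster concluded that these effects would keep the barrier from climbing.

Then the geometry. The forecaster pictured a saddle point with O5-C8 stretched and N6-C1 still long. The forecaster judged that neither bond would dominate and that the position would be central.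

I leave the forecast there and turn to the calculation. Energies come before anything else. For all of them, what follows is enthalpy at ωB97M-V/def2-TZVP on geometries from B3LYP-D3(BJ)/def2-SVP in the gas phase wherever nothing else is named, with each barrier counted from the minimum at the reactant end of the path.

How high is the barrier? On the geometries optimised at B3LYP-D3(BJ)/def2-SVP, the saddle point's and those of the minima on both sides, the barrier in enthalpy above the minimum at the reactant end of the path in the gas phase comes to 27.1 kcal/mol at B3LYP-D3(BJ)/def2-SVP, 26.4 kcal/mol at B3LYP-D3(BJ)/def2-TZVP, 34.5 kcal/mol at M06-2X/6-311+G(d,p), 31.1 kcal/mol at PBE0-D3(BJ)/def2-TZVP and 34.5 kcal/mol at ωB97M-V/def2-TZVP. The blind forecast of 26.0 kcal/mol for the barrier in enthalpy above the minimum at the reactant end of the path at ωB97M-V/def2-TZVP//B3LYP-D3(BJ)/def2-SVP in the gas phase was 8.5 kcal/mol too low.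

Next I want the balance of the whole step. The two ends of the path differ by a reaction energy in enthalpy between the minima at the two ends of the path at ωB97M-V/def2-TZVP//B3LYP-D3(BJ)/def2-SVP in the gas phase that comes to -17.0 kcal/mol.

What does a continuum medium do to the barrier? I take two cases. Going from the gas phase to a conductor-like polarizable continuum model of toluene at B3LYP-D3(BJ)/def2-SVP, in electronic energy, lowers the barrier, counted from the minimum at the reactant end of the path, by 1.3 kcal/mol. Going from the gas phase to the SMD (solvation model based on density) continuum model of acetonitrile at B3LYP-D3(BJ)/def2-SVP, in electronic energy, lowers the barrier, counted from the minimum at the reactant end of the path, by 2.5 kcal/mol.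

I go to the saddle point itself. It is a chair. Its ring of six reacting atoms lies roughly as in the chair form of cyclohexane.

I begin with the breaking bond. The reactant has O5-C8 measuring 1.44 Å at the reactant end of the path. The saddle point has O5-C8 measuring 2.01 Å at the transition state. The forecast of 2.02 Å for O5-C8 was 0.01 Å too long, which counts as a hit.

I move to the forming bond and start from the other side. The product has N6-C1 measuring 1.45 Å at the product end of the path. The saddle point has N6-C1 measuring 2.32 Å at the transition state. The forecast of 2.22 Å for N6-C1 was 0.10 Å too short, which counts as a hit.

Lengths are done. I now ask how far each bond has come. For that question, the bond orders are of Wiberg's kind, in the IAO basis and the charges are IAO charges, at B3LYP-D3(BJ)/def2-SVP.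

The saddle point carries O5-C8 with a bond order of 0.35 at the transition state and N6-C1 with a bond order of 0.23. The carbonyl and imine side of the ring shows C2-O5 with a bond order of 1.37 and N6-C2 with a bond order of 1.60. The allyl side shows C8-C4 with a bond order of 1.32 and C4-C1 with a bond order of 1.60.

I put those on a common scale. O5-C8 stands at 61% of its change in bond order. N6-C1 stands at 23% of its change in bond order. The two forming and breaking bonds have made 42% of their change in bond order on average.

Which bond has moved further? At the transition state, O5-C8 is further along than N6-C1. The two bonds are less evenly advanced than the forecaster expected when it judged that neither would dominate.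

And the sequence along the path? Along the path O5-C8 changes before N6-C1.

How many stages are there? The path runs in one stage.

One question remains, the position of the saddle point on the path. The blind forecast that the transition state would be central holds: the saddle point is central.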